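Which bonds have to be made and broken in `C/[N:7]=[CH:9]/C.O=[CH:5][NH2:2]>>C[NH:7][CH2:9]C.O=[C:5]=[NH:2]`, and what does its barrier come to in two kinds of calculation?

C9-H5 and N7-H2 have to be made, and C5-H5 and N2-H2 have to be broken. The bonds that change in this step: a carbon-hydrogen bond forms, a hydrogen-nitrogen bond forms, a carbon-hydrogen bond breaks, a hydrogen-nitrogen bond breaks, a carbon-nitrogen single bond becomes a double bond and a carbon-nitrogen double bond becomes a single bond; the members of its class, steps that start from two molecules, drawn from a public data set and recomputed here, share this pattern. In the steps of one class the same bonds change and the same ones share an atom; the members have at most 9 non-hydrogen atoms.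

Now to the molecules. The imine `C/[N:7]=[CH:9]/C` has a double bond between C9 and N7; C9 carries a methyl group and one hydrogen, and N7 carries a methyl group and no hydrogen. Formamide `O=[CH:5][NH2:2]` has C5 bonded to the oxygen, to H5 and to N2, and N2 carries H2 and a second hydrogen. The atom that accepts H5 is C9, the carbon of the imine's double bond, and the atom that accepts H2 is N7, its nitrogen. N2-C5 rises to a double bond, and C9-N7 drops to a single bond. At the saddle point the reacting atoms form a ring of six atoms, running C5, H5, C9, N7, H2, N2. The new amine `C[NH:7][CH2:9]C`, ethylmethylamine, has the former H5 on C9, now a methylene carbon, and the former H2 on N7, now an amine nitrogen with one hydrogen. The second product `O=[C:5]=[NH:2]` is isocyanic acid, with C5 doubly bonded to both the oxygen and N2, and N2 bearing one hydrogen.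

Both barriers are electronic energies in the gas phase, counted from the separated molecules, on geometries from B3LYP-D3(BJ)/def2-SVP. +9.5 kcal/mol: by so much this step's barrier moves from B3LYP-D3(BJ)/def2-SVP, 29.4 kcal/mol, to ωB97M-V/def2-TZVP, 38.9 kcal/mol. The class's own record, 33 steps computed alike: a median move of +10.6 kcal/mol, eight of ten from +10.0 kcal/mol to +12.0 kcal/mol: this step lies under the lower end of that span. What carries over to a next step computed alike is the barrier at B3LYP-D3(BJ)/def2-SVP plus the class's median, with an allowance of 1.4 kcal/mol, as an estimate of the barrier at ωB97M-V/def2-TZVP: of the steps counted, eight of ten or more bear that out. With nothing added this step's barriers at B3LYP-D3(BJ)/def2-SVP and at ωB97M-V/def2-TZVP lie 9.5 kcal/mol apart; the class's median added gives a sum of 40.0 kcal/mol, 1.1 kcal/mol away: within the allowance; that allowance is the span's longer side from the median: a step can lie beyond the end nearer the median and within the allowance. This step is one of the 33 steps counted.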